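How high is the barrier for this palladium step? Here is the drawing: `[Pd+:1]<-1<-2([c:3]3cc(c(cc3OC)OC)NC(Nc3cc(C)on3)=O)(<-[CH2:6]=[CH:4]2C#N)<-[P:2](C)(C)CCC[P:5]1(C)C>>[Pd+:1]1<-2(<-[c:3]3([CH2:6][C@@H:4]1C#N)c(cc(OC)c(NC(=O)Nc1cc(C)on1)c3)OC)<-[P:2](CCC[P:5]2(C)C)(C)C`

The energies and structures were obtained with OrbMol v2 (a neural network potential). Start with what sits on the metal. In the starting complex Pd1 carries bis(dimethylphosphino)propane. Its phosphorus atoms are P2 and P5, and together with Pd1 they form a ring. The aryl group sits on Pd1 through C3. The ring carbon next to C3 carries a methoxy group, a second methoxy group sits further round the ring, and a urea links the ring to a methylisoxazole. The alkene is C4-C6, with a nitrile on C4 and C6 as its methylene end. What happens here is the shift of an aryl carbon from cationic palladium to a bound alkene. In the drawing C3-C6 forms while Pd1-C6 breaks, Pd1-C3 loosens, Pd1-C4 goes from a dative to a single bond and C4-C6 drops from a double to a single bond.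

The drawing leaves some questions open. What becomes of the hold of C3 on the metal by the end? At the end C3 still fills a site on Pd1, and the drawing gives this looser hold as an arrow. Which atoms stand across the metal from each other? At the start C3 stands across Pd1 from P5, at the end C4 from P2, and no rearranged form was computed. How does the alkene lie at the start? At the start the alkene already lies in the plane of the other ligands, and the cost of turning it from an upright form is not counted. What charge does the whole complex carry? The system is a singly charged cation, treated without a counterion.

Now the shape along the path, beginning with the new bond. C3-C6 stands at 2.08 Å at the saddle point, against 2.56 Å before the step and 1.52 Å after the step. At the saddle point C4-C6 is 1.42 Å; it is 1.36 Å before the step and 1.53 Å after the step. Next come the contacts to the metal. Before the step Pd1-C3 is 2.06 Å, at the saddle point 2.12 Å. Pd1-C6 is 2.37 Å before the step, 2.36 Å at the transition state and 2.71 Å after the step. Pd1-C4 moves from 2.16 Å at the saddle to 2.08 Å after the step. The phosphorus atoms complete the picture. Pd1-P5 is 2.38 Å before the step, 2.32 Å at the saddle and 2.25 Å after the step. Before the step Pd1-P2 is 2.28 Å, at the transition state 2.30 Å, after the step 2.37 Å.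

OrbMol v2 imitates ωB97M-V/def2-TZVPD, and a small network taught at that level on similar steps corrected its electronic energies. Now the energies. Values are gas-phase electronic energy, measured from the starting form. This step has an activation barrier of 2.8 kcal/mol. The barrier is that of one initial conformer. The profile also holds 27.0 kcal/mol for the reverse step. The step ends 24.2 kcal/mol below its start. In one direction, forward or back, the barrier is near the method's error.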